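Look at this molecule: `C1CS(C[CH2:2][CH:1]1[C:4](=[O:5])[N:9]1[C@H:8]([C:3](=O)[NH:7]c2noc(C(C)(C)C)c2)CCC[CH2:6]1)(=O)=O`

Start at the tert-butyl group on the isoxazole ring. From that ring, an amide nitrogen bearing H7 leads to the carbonyl carbon C3, and C3 is bonded to C8 of a piperidine ring. Step from C8 to the ring nitrogen N9, whose other ring neighbour is C6. N9 is bonded to C4, which carries O5 and C1, a member of a cyclic sulfone whose next ring atom is C2. You have now arrived at the moving part, C4-N9. The step is a turn around the carbon-nitrogen bond in a tertiary amide. Every figure ahead has the same origin. A neural network potential named OrbMol v2 provided the structures and energies. What does the drawing leave open? Which ring neighbour of N9 faces O5 at each end? The side of O5 is held by C6 at the outset and by C8 at the finish. At the outset the dihedral angle O5-C4-N9-C6 is about -10°, at the top 60°, at the finish about 180°. At the top both groups on N9 lean toward O5, one on each face of the carbonyl plane. Only one of the two ways over the top was computed. What happens to the bond itself? At the top C4-N9 reads 1.45 Å; it is 1.37 Å at the outset and 1.36 Å at the finish. And the nitrogen? At the outset the sum of the three bond angles at N9 is 357°, at the top about 335°, at the finish 360°. Does anything else move? The group joined through C3-C8 turns as well, and C4-C1 turns as well on the way. The torsion angle N9-C4-C1-C2 reads 52° at the top, against about -165° at the outset and about 60° at the finish. Can H7 reach O5? The distance H7···O5 is 4.2 Å at the top, against 3.6 Å at the outset and 1.9 Å at the finish. What does the climb cost you? Barriers count from the first minimum, as gas-phase electronic energy, where nothing else is named. The path crosses a saddle point 13.9 kcal/mol above the start in electronic energy, with a free energy barrier of 14.1 kcal/mol at 298 K and one atmosphere (low modes after Grimme). One starting conformer stands behind the barrier. The second minimum sits 2.0 kcal/mol above the first in electronic energy. The free energy of the step at 298 K comes to 2.7 kcal/mol. OrbMol v2 mimics ωB97M-V in def2-TZVPD. Add to that a return barrier of 11.9 kcal/mol in electronic energy.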